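How high is the barrier for `COCc1ccc(-[c:6]2[n:9][n:1][n:7](C)[n:4]2)cc1>>COCc1ccc([C:6]#[N+:4][N-:7]C)cc1.[N:9]#[N:1]`, and what does its transition state look like?

Let us take that slowly, and begin where a forecaster would begin, with the drawing alone. The first thought on seeing these structures would be that the stable dinitrogen molecule would come at a price: a five-membered ring should be given up for a high-energy dipole.

The step drawn here, read from left to right, is a loss of dinitrogen from a 2,5-disubstituted tetrazole to a nitrile imine.

Now read the drawing with me. The ring holds C6, N9, N1, N7 and N4 in that order, and N4 closes it back onto C6. The methyl group stands on N7. The aryl ring stands on C6, and it carries the methoxymethyl group para to C6. Two bonds break, C6-N9 and N7-N1, and that releases N9 and N1 as dinitrogen. What remains is a chain of C6, N4 and N7, drawn with a triple bond between C6 and N4, a formal plus charge on N4 and a formal minus charge on N7.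

The forecaster reasoned that the step should cost energy overall. It reasoned that this cost would put the saddle point close to the products, so the transition state should be late. The forecaster argued that the aryl group on C6 should help, since it would be conjugated with the developing triple bond. The forecaster judged that tetrazoles of this kind need strongly forcing heat, and it inferred its figure for the barrier from that.

The two breaking bonds would need separate thought. The forecaster reasoned that C6-N9 would break the more easily, since the positive end of the dipole should develop at carbon. It thought that N7-N1 would break more reluctantly, since the nitrogen lone pairs should still bind it. The forecaster expected both bonds to be stretched at the saddle point, each to its own figure.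

Now the calculation. Barriers are counted from the reactant at its lowest located minimum; unless something else is named they are given in enthalpy, in the gas phase, at ωB97M-V/def2-TZVP//B3LYP-D3(BJ)/def2-SVP. For the step as a whole it finds a 25.0 kcal/mol reaction energy in enthalpy between the separate, relaxed molecules of the two sides at ωB97M-V/def2-TZVP//B3LYP-D3(BJ)/def2-SVP in the gas phase. For the saddle point itself the calculation has a 48.6 kcal/mol barrier in enthalpy above the reactant at its lowest located minimum at ωB97M-V/def2-TZVP//B3LYP-D3(BJ)/def2-SVP in the gas phase. The blind forecast of 42.0 kcal/mol for the barrier in enthalpy above the reactant at its lowest located minimum at ωB97M-V/def2-TZVP//B3LYP-D3(BJ)/def2-SVP in the gas phase came out 6.6 kcal/mol too low.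

Turn next to the geometry of the ring. The reactant has a C6-N9 distance of 1.36 Å at the reactant end of the path, and the optimised saddle point has a C6-N9 distance of 1.83 Å at the transition state. The forecast of 2.10 Å for C6-N9 came out 0.27 Å too long.

The second breaking bond comes next. In the reactant there is an N7-N1 distance of 1.33 Å at the reactant end of the path, and the saddle point shows an N7-N1 distance of 2.15 Å at the transition state. The forecast of 1.90 Å for N7-N1 came out 0.25 Å too short.

Bonds can also be followed by their order. By bond order is meant the Wiberg bond order in the IAO basis, by charge the IAO charge, at B3LYP-D3(BJ)/def2-SVP. The bond order of N7-N1 at the transition state, 0.34, is smaller than that of C6-N9, 0.50. The same structure has C6-N4 with a bond order of 1.86 at the transition state and N1-N9 with a bond order of 2.52. Along the path the bonds change in one stage, with a synchronicity of 0.91 at the transition state.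

How far have the two breaking bonds come? C6-N9 has covered 63% of the way to its product bond order at the transition state, and N7-N1 has covered 75% of the way to its product bond order. The guess that C6-N9 would break the more easily does not hold: N7-N1 is further along. On average the two breaking bonds stand at 69% of their change in bond order. The blind forecast that the transition state would be late holds: the saddle point is late.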